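`FC(F)(F)[C:1]1=[C:9](C(F)(F)F)[C@:5]2(C3OCCO3)O[C@H:2]1[CH:3]=[CH:4]2`

C1 and C9 are joined by a double bond, and each carries a trifluoromethyl group. C5 is a quaternary bridgehead that bears the five-membered cyclic acetal group and the bridging oxygen. C2 is the other bridgehead, bearing a hydrogen and the same oxygen. C3 and C4 make up the second double bond of the bicycle, between C2 and C5.

Drawn out in full, the step is `FC(F)(F)[C:1]1=[C:9](C(F)(F)F)[C@:5]2(C3OCCO3)O[C@H:2]1[CH:3]=[CH:4]2>>FC(F)(F)[C:1]#[C:9]C(F)(F)F.C1COC([c:5]2o[cH:2][cH:3][cH:4]2)O1`. The step drawn here, read from left to right, is a retro-Diels-Alder loss of an alkyne from a 7-oxanorbornadiene to a furan. The bonds that break are C5-C9 and C2-C1. C4-C3 drops to a single bond, while C5-C4 and C3-C2 rise to double bonds. C1 and C9 are joined by a triple bond in the alkyne.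

The forecaster reasoned that both bonds would stretch at once through a single transition state, and it expected one stage with no intermediate. The forecaster argued that the quaternary carbon C5 would bear developing positive or radical character better than C2. It therefore expected C5-C9 to lengthen ahead of C2-C1. The forecaster assumed that this fragmentation would need heating, and it guessed a figure for the barrier from that. The forecaster judged that the step would be endothermic in electronic energy, and it concluded that the transition state should be late, past the midpoint.

The two bonds to watch are C5-C9 and C2-C1. Energies are given in electronic energy at B3LYP-D3(BJ)/def2-SVP in the gas phase, unless something else is named, and a barrier is counted from the minimum at the reactant end of the path. Charges are IAO charges and bond orders are Wiberg bond orders in the IAO basis. 1% into the stretch of the path in which the bonds change, the electronic energy at B3LYP-D3(BJ)/def2-SVP in the gas phase stands at 10.0 kcal/mol above the minimum at the reactant end of the path; C5-C9 is 1.69 Å long (bond order 0.87), C2-C1 is 1.59 Å long (0.91).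

How high is the barrier? The calculation finds a barrier in electronic energy above the minimum at the reactant end of the path at B3LYP-D3(BJ)/def2-SVP in the gas phase that comes to 34.3 kcal/mol. Beside it stands a barrier in electronic energy above the minimum at the reactant end of the path at ωB97M-V/def2-TZVP//B3LYP-D3(BJ)/def2-SVP in the gas phase that comes to 39.9 kcal/mol. On this height, the blind forecast of 30.0 kcal/mol for the barrier in electronic energy above the minimum at the reactant end of the path at B3LYP-D3(BJ)/def2-SVP in the gas phase came out 4.3 kcal/mol too low.

Where does the transition state lie? The transition state comes at 44% of the stretch of the path in which the bonds change. The blind forecast that the transition state would be late holds: judged by how far the bond changes have come, the transition state is late.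

Do the two breaking bonds change together or one after the other? C5-C9 and C2-C1 are about equally far along at the transition state. C5-C9 is half changed at 34% of the stretch of the path in which the bonds change, and C2-C1 is half changed at 38% of that stretch. As for the sequence, the blind forecast that C5-C9 would change before C2-C1 along the path stays open: the calculation does not settle it. The forecast that the path would run in one stage holds: the path has a single stage.

Further along the path, the same two bonds, C5-C9 and C2-C1, come back into view. 77% into the stretch of the path in which the bonds change, the electronic energy at B3LYP-D3(BJ)/def2-SVP in the gas phase stands at 28.4 kcal/mol above the minimum at the reactant end of the path; C5-C9 is 2.59 Å long (bond order 0.09), C2-C1 is 2.57 Å long (0.09). At 77% of that stretch the path is not yet at its end: the energy there lies 13.0 kcal/mol above the minimum at the product end of the path. The step has a reaction energy in electronic energy between the minima at the two ends of the path at B3LYP-D3(BJ)/def2-SVP in the gas phase that comes to 15.4 kcal/mol.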